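In `COc1ccc([C:2]2=[CH:1][C:9](=O)[C:8]2(C)C)cc1`, two methyl groups sit on C8, a phenyl ring carrying a methoxy group para to its point of attachment sits on C2, one hydrogen sits on C1, and a carbonyl oxygen sits on C9. The product is `COc1ccc([C:2]([CH:1]=[C:9]=O)=[C:8](C)C)cc1`. The step drawn here, read from left to right, is an electrocyclic ring opening of a cyclobutenone to a vinylketene. The reactant is a ketone with a four-membered ring made of carbon atoms alone, and that ring contains one carbon-carbon double bond. Around the ring, C2 is doubly bonded to C1, C1 is singly bonded to C9, C9 is singly bonded to C8, and C8 is singly bonded to C2. The product contains no such ring: C9, C1, C2 and C8 form an open chain in that sequence. C9-C8 breaks, and this is the one bond that is gone from the drawing. No bond joins two atoms that were unconnected in the reactant. C9-C1 rises to a double bond. C2-C8 rises to a double bond, and C1-C2 drops to a single bond. On the product side, C9 is bonded to two atoms, C1 and the oxygen, through two double bonds, which makes it the central carbon of the ketene unit. C2 has three partners: the methoxyphenyl ring, C1 and C8. C8 stands at the end of the chain as a carbon of a carbon-carbon double bond.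

A reaction energy is the difference between the reactant and the product, each at its lowest located minimum; both levels are run on one set of geometries, from B3LYP-D3(BJ)/def2-SVP; all energies are electronic energies in the gas phase. For this step the calculation gives a reaction energy of 2.8 kcal/mol at M06-2X/def2-TZVP and of 5.0 kcal/mol at ωB97M-V/def2-TZVP, a shift of +2.2 kcal/mol. Among the 919 steps counted for this class, the median shift is +2.5 kcal/mol, with eight of ten between +2.0 kcal/mol and +3.1 kcal/mol; among those counted, this step lies inside that span. With a further step of this class in hand, add 2.5 kcal/mol to its reaction energy at M06-2X/def2-TZVP to estimate the one at ωB97M-V/def2-TZVP, allowing 0.6 kcal/mol (how far that span reaches from its median); such a margin covers the move from one level to the other and says nothing of the error left at the second. This step by the rule: 2.8 kcal/mol plus 2.5 kcal/mol comes to 5.3 kcal/mol, where ωB97M-V/def2-TZVP gives 5.0 kcal/mol; the difference, 0.3 kcal/mol, is inside the margin.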